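`FC(F)(F)/[CH:9]=[CH:1]/[CH:2]=[CH2:5].C/[CH:4]=[CH:3]/C=O`

Notes for later, structures first. C9 carries the trifluoromethyl group and sits next to C1, while C5 at the other end of the diene is a bare methylene end. On the other molecule C3 carries the formyl group and C4 carries a methyl group. The reaction as drawn: `FC(F)(F)/[CH:9]=[CH:1]/[CH:2]=[CH2:5].C/[CH:4]=[CH:3]/C=O>>C[C@@H:4]1[CH2:5][CH:2]=[CH:1][C@@H:9](C(F)(F)F)[C@H:3]1C=O`. As drawn, from left to right, this step is a Diels-Alder reaction. C5-C4 and C9-C3 form, closing a six-membered ring in the product, and C2-C1 rises to a double bond, while C9-C1, C2-C5 and C3-C4 drop to single bonds.

What could one say from the drawing alone? The forecaster reasoned that the trifluoromethyl group would make the diene a weak donor. It thought the methyl group on C4 would add hindrance at the carbon that must bond to C5. The forecaster concluded that both partners would be less reactive than the parent pair and that the barrier would be clearly higher. For the reaction energy, the forecaster reasoned that trading two pi bonds for two sigma bonds would be strongly favourable. It expected the trifluoromethyl, formyl and methyl groups on neighbouring ring carbons to give some of that back.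

Now the energies, and what the word barrier refers to in these notes: here the level is ωB97M-V/def2-TZVP//B3LYP-D3(BJ)/def2-SVP in the gas phase, energies are told in electronic energy and a barrier is measured from the separated molecules, save where something else is named. On that convention the calculation gives an 18.7 kcal/mol barrier in electronic energy above the separated molecules at ωB97M-V/def2-TZVP//B3LYP-D3(BJ)/def2-SVP in the gas phase. The blind forecast of 26.0 kcal/mol for the barrier in electronic energy above the separated molecules at ωB97M-V/def2-TZVP//B3LYP-D3(BJ)/def2-SVP in the gas phase proved 7.3 kcal/mol too high.

Next point: where the count starts. The same saddle point then stands at an 18.9 kcal/mol barrier in electronic energy above the complex of the two partners at ωB97M-V/def2-TZVP//B3LYP-D3(BJ)/def2-SVP in the gas phase.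

Then the level of theory, keeping the structures fixed. Level after level on the same structures (the saddle point and the minima on both sides, from B3LYP-D3(BJ)/def2-SVP), the barrier in electronic energy above the separated molecules in the gas phase reads 11.2 kcal/mol at B3LYP-D3(BJ)/def2-SVP, 11.2 kcal/mol at B3LYP-D3(BJ)/6-31G(d), 9.3 kcal/mol at PBE0-D3(BJ)/def2-SVP and 18.7 kcal/mol at ωB97M-V/def2-TZVP. Measured against the level that supplied the geometries, from B3LYP-D3(BJ)/def2-SVP to B3LYP-D3(BJ)/6-31G(d)//B3LYP-D3(BJ)/def2-SVP the barrier, counted from the separated molecules, moves by 0.0 kcal/mol: the two values count as about the same; both barriers are in electronic energy in the gas phase. For the second alternative, from B3LYP-D3(BJ)/def2-SVP to PBE0-D3(BJ)/def2-SVP//B3LYP-D3(BJ)/def2-SVP the barrier, counted from the separated molecules, falls by 1.9 kcal/mol; both barriers are in electronic energy in the gas phase.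

Last, where the step leads. The step has a reaction energy of -36.5 kcal/mol in electronic energy between the minima at the two ends of the path at ωB97M-V/def2-TZVP//B3LYP-D3(BJ)/def2-SVP in the gas phase. The same ends show a reaction energy of -32.6 kcal/mol in electronic energy between the minima at the two ends of the path at B3LYP-D3(BJ)/def2-SVP in the gas phase. The step also has a reaction energy of -41.0 kcal/mol in electronic energy between the separate, relaxed molecules of the two sides at ωB97M-V/def2-TZVP//B3LYP-D3(BJ)/def2-SVP in the gas phase. As for the overall energy change, the blind forecast of -33.0 kcal/mol for the reaction energy in electronic energy between the separate, relaxed molecules of the two sides at ωB97M-V/def2-TZVP//B3LYP-D3(BJ)/def2-SVP in the gas phase proved 8.0 kcal/mol too high.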